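`CS(=O)(=O)[C:1]([CH:5]=[CH2:6])=[CH2:4].CC/[CH:9]=[N:8]/C`

Two bonds have to be made, C4-C9 and C6-N8, and neither has a counterpart that breaks outright in `CS(=O)(=O)[C:1]([CH:5]=[CH2:6])=[CH2:4].CC/[CH:9]=[N:8]/C>>CC[C@H:9]1[CH2:4][C:1](S(C)(=O)=O)=[CH:5][CH2:6][N:8]1C`. The other changes are changes of bond order. C9-N8 drops to a single bond. C4-C1 and C5-C6 each drop to a single bond as well, while C1-C5 rises to a double bond. C4 and C6 are the two methylene ends of the diene, and C1, which carries the methylsulfonyl group, stands between C4 and C5. On the other partner, C9 carries the ethyl group and N8 a methyl group. The ring of the product has six members: N8, C9, C4, C1, C5 and C6.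

The step drawn here, read from left to right, is a hetero-Diels-Alder reaction of a diene with a heterodienophile.

The saddle point and the minima on both sides were optimised at B3LYP-D3(BJ)/def2-SVP in the gas phase. At that saddle point the reacting atoms form a ring of six atoms, and the transition state is endo, with ethyl as the reference group. The two further levels, B3LYP-D3(BJ)/def2-TZVP and M06-2X/def2-TZVP, are single points on those structures. How far does the barrier differ from level to level, and in which direction? And what becomes of the reaction energy?

Energies are given in electronic energy at B3LYP-D3(BJ)/def2-SVP in the gas phase and a barrier is counted from the separated molecules, unless something else is named. The first change of level touches the basis set and keeps the functional: from B3LYP-D3(BJ)/def2-SVP to B3LYP-D3(BJ)/def2-TZVP//B3LYP-D3(BJ)/def2-SVP the barrier, counted from the separated molecules, rises by 5.2 kcal/mol; both barriers are in electronic energy in the gas phase. The second replaces the functional as well as the basis set: from B3LYP-D3(BJ)/def2-SVP to M06-2X/def2-TZVP//B3LYP-D3(BJ)/def2-SVP the barrier, counted from the separated molecules, rises by 6.4 kcal/mol; both barriers are in electronic energy in the gas phase.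

Now the barriers themselves, in the same order of levels. The step starts out with a barrier of 14.8 kcal/mol in electronic energy above the separated molecules at B3LYP-D3(BJ)/def2-SVP in the gas phase. With the basis set changed, the same saddle point carries a barrier of 20.0 kcal/mol in electronic energy above the separated molecules at B3LYP-D3(BJ)/def2-TZVP//B3LYP-D3(BJ)/def2-SVP in the gas phase. With the functional changed too, it carries a barrier of 21.2 kcal/mol in electronic energy above the separated molecules at M06-2X/def2-TZVP//B3LYP-D3(BJ)/def2-SVP in the gas phase.

What remains is the energy between the two ends of the step, the separate molecules `C=CC(=C)S(C)(=O)=O` and `CC/C=N/C` on one side and `CC[C@H]1CC(S(C)(=O)=O)=CCN1C` on the other. The level of the geometry assigns the step a reaction energy of -36.2 kcal/mol in electronic energy between the separate, relaxed molecules of the two sides at B3LYP-D3(BJ)/def2-SVP in the gas phase. The single point with the changed basis set gives a reaction energy of -28.7 kcal/mol in electronic energy between the separate, relaxed molecules of the two sides at B3LYP-D3(BJ)/def2-TZVP//B3LYP-D3(BJ)/def2-SVP in the gas phase. The remaining single point gives a reaction energy of -35.6 kcal/mol in electronic energy between the separate, relaxed molecules of the two sides at M06-2X/def2-TZVP//B3LYP-D3(BJ)/def2-SVP in the gas phase.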